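What has to change in `O=C1CC[N+:1](=[CH2:2])[N-:6]1.CC(C)OC[C:7]#[CH:8]>>CC(C)OC[C:7]1=[CH:8][N:6]2C(=O)CC[N:1]2[CH2:2]1`, and how high is the barrier?

Two bonds have to form, C2-C7 and N6-C8, and we can take the rest slowly from there. Nothing has to break outright, yet two further bonds change as drawn: C2-N1 drops to a single bond, and C7-C8 goes from the triple bond on the left to the double bond on the right.

The step drawn here, read from left to right, is a 1,3-dipolar cycloaddition of an azomethine imine to an alkyne.

Now read the partners as drawn. The first partner, `[CH2:2]=[N+:1]1CCC(=O)[N-:6]1`, is a five-membered ring with a carbonyl group. In that ring N1 carries the formal positive charge. Its neighbour N6 carries the formal negative charge and stands next to the carbonyl carbon. C2 is the methylene end attached to N1. In the second partner, `[CH:8]#[C:7]COC(C)C`, C8 is the terminal alkyne carbon with its hydrogen, and C7 bears the side chain with the isopropyl ether. As drawn, C2 joins C7 and N6 joins C8. The new ring runs N1, C2, C7, C8, N6 and closes back on N1. The product, `CC(C)OCC1=CN2C(=O)CCN2C1`, carries no formal charges. It has two five-membered rings sharing a nitrogen-nitrogen bond.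

That much comes straight from the drawing, and for the rest we turn to the calculation. Two conventions come in here. Unless something else is named, an energy here is an electronic energy at B3LYP-D3(BJ)/def2-SVP in the gas phase and a barrier is counted from the complex of the two partners. By bond order is meant the Wiberg bond order in the IAO basis, by charge the IAO charge.

Now look at the atom pairs C2 with C7 and N6 with C8. At 2% of the stretch of the path in which the bonds change, the electronic energy at B3LYP-D3(BJ)/def2-SVP in the gas phase is 6.8 kcal/mol above the complex of the two partners, with C2-C7 at 2.71 Å (bond order 0.06), N6-C8 at 2.56 Å (0.06).

Where does the transition state lie? 37% of the stretch of the path in which the bonds change lies before the transition state. Judged by how far the bond changes have come at the transition state, 29% on average (under 40% early, over 60% late), the transition state is early; the per cent of the stretch says where it lies on the way, which is another measure.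

How high is the barrier at that transition state? The calculation gives a barrier of 14.2 kcal/mol at B3LYP-D3(BJ)/def2-SVP in the gas phase, in electronic energy, above the complex of the two partners. Beside it stands a barrier of 16.4 kcal/mol at ωB97M-V/def2-TZVP//B3LYP-D3(BJ)/def2-SVP in the gas phase, in electronic energy, above the complex of the two partners. Along the path the bonds change in one stage.

How long are C2-C7 and N6-C8 on the far side of the transition state? At 49% of the stretch of the path in which the bonds change, the electronic energy at B3LYP-D3(BJ)/def2-SVP in the gas phase is 11.9 kcal/mol above the complex of the two partners, with C2-C7 at 2.03 Å (bond order 0.52), N6-C8 at 2.13 Å (0.42). The point at 49% of that stretch is not the path's end: its energy stands 64.2 kcal/mol above the minimum at the product end of the path. The calculation finds a reaction energy of -52.3 kcal/mol at B3LYP-D3(BJ)/def2-SVP in the gas phase, in electronic energy, between the minima at the two ends of the path.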